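Two molecules meet in this step: partner A is `C=CC[N+:5](=[CH2:6])[O-:7]`, which bears N5, C6 and O7, and partner B is `[CH:8]#[C:3]C(C)C`, which bears C3 and C8. In partner A the nitrogen N5 carries an allyl group, is drawn with a double bond to the methylene carbon C6, and bears a formal positive charge beside the negative oxygen O7. In partner B the alkyne carbon C3 carries an isopropyl group, while C8 holds only a hydrogen. The product `C=CC[N:5]1[CH2:6][CH:8]=[C:3](C(C)C)[O:7]1` is a ring of five atoms. To reach it, C6-C8 forms and O7-C3 forms. C6-N5 drops to a single bond, and the triple bond of the alkyne becomes the double bond of the ring.

From the structures, the forecaster reasoned that C6 and C8 are both open, unsubstituted ends and should therefore meet readily. The forecaster thought that the oxygen has to reach the carbon with the isopropyl group and that its bond generally comes on more slowly in additions of this kind. The carbon-carbon contact was therefore expected to be the tighter and more developed of the two at the saddle point. For the height of the climb, the forecaster argued that an alkyne with only an alkyl group is not activated, so the barrier should exceed that of an activated alkene.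

How close are the reacting atoms at the saddle point, where they make up a ring of five atoms? The optimised structure has lengths of 2.18 Å for C6-C8 and 2.20 Å for O7-C3 at the transition state. For the carbon-carbon contact, the forecast of 2.20 Å for C6-C8 was 0.02 Å too long, which counts as a hit. The forecast of 2.40 Å for O7-C3 was 0.20 Å too long. How far each bond has come is a matter of bond orders; the charges are IAO charges and the bond orders are of Wiberg's kind, in the IAO basis, at B3LYP-D3(BJ)/def2-SVP. On that scale C6-C8 stands at 34% of its change in bond order at the transition state, and O7-C3 stands at 26% of its change in bond order. Regarding the ranking of the two, the blind forecast that C6-C8 would be further along than O7-C3 at the transition state has the numbers leaning in its favour: they put C6-C8 ahead, though not by enough on every measure for a firm call. The position between the two ends of the path is plain: the transition state is early. Along the whole way the path runs in one stage.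

The energies come next, and barriers are counted from the separated molecules; unless something else is named they are given in electronic energy, in the gas phase, at B3LYP-D3(BJ)/def2-TZVP//B3LYP-D3(BJ)/def2-SVP. The calculation finds an 11.2 kcal/mol barrier in electronic energy above the separated molecules at B3LYP-D3(BJ)/def2-TZVP//B3LYP-D3(BJ)/def2-SVP in the gas phase. As to this height, the blind forecast of 15.0 kcal/mol for the barrier in electronic energy above the separated molecules at B3LYP-D3(BJ)/def2-TZVP//B3LYP-D3(BJ)/def2-SVP in the gas phase was 3.8 kcal/mol too high. The step ends with a -44.8 kcal/mol reaction energy in electronic energy between the separate, relaxed molecules of the two sides at B3LYP-D3(BJ)/def2-TZVP//B3LYP-D3(BJ)/def2-SVP in the gas phase.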